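Student: Which bonds have to be made and broken in `C[c:6]1[n:5][c:3](C)[nH:2][c:4]1O>>[H]/[N:2]=[C:4](\O)[C:6]1(C)[N:5]=[C:3]1C`, and how high is the barrier?

Tutor: C3-C6 has to be made and N2-C3 has to be broken. The steps of one class all share one pattern of changing bonds between the same elements; in this step a carbon-carbon bond forms, an aromatic carbon-nitrogen bond breaks, two aromatic carbon-nitrogen bonds become double bonds, an aromatic carbon-carbon bond becomes a single bond and an aromatic carbon-nitrogen bond becomes a single bond; the members are steps that start from one molecule, taken from two public data sets and computed anew. Of a structure only the changing bonds, and which of them have an atom in common, decide on membership; 9 non-hydrogen atoms is the largest member's size.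

Start with the molecule on the left. It is an imidazole, a ring of five atoms that runs C6, N5, C3, N2, C4 and back to C6. C6 carries a methyl group, C3 carries another, C4 carries a hydroxyl group and N2 carries a hydrogen. C3 stands between the two nitrogens, and C6 lies across the ring from it, with N5 between them on one side and N2 and C4 on the other. The new bond C3-C6 closes a three-membered ring of C3, C6 and N5, and the loss of N2-C3 opens the five-membered ring. Inside the new ring, C3-N5 rises to a double bond and C6-N5 drops to a single bond. Outside it, C4-C6 drops to a single bond and N2-C4 rises to a double bond. The product is an azirine: C6 is a ring carbon that bears its methyl group and a side chain through C4, C4 bears the hydroxyl group, and N2 ends the chain with its hydrogen.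

In this class one molecule passes through the saddle point; its barriers here are measured from the minimum at the reactant end of the path, at B3LYP-D3(BJ)/def2-SVP, gas phase, on that level's own geometries and harmonic frequencies. At absolute zero the vibrations still hold energy, the zero-point energy; its change up to the saddle point corrects the electronic barrier. With zero-point energy the barrier of this step reads 89.8 kcal/mol, in electronic energy 93.2 kcal/mol: they differ by the correction, -3.4 kcal/mol. The class is counted over 51 steps: their median correction is -3.8 kcal/mol, and four in five of them fall between -4.5 kcal/mol and -3.1 kcal/mol; the step told here lies inside that range. A margin of 0.7 kcal/mol around the electronic barrier less 3.8 kcal/mol took in at least four in five of these steps: keep it for a further step. For this step the median correction gives 89.4 kcal/mol, the computed barrier 89.8 kcal/mol: a gap of 0.4 kcal/mol, inside the margin.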